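Faced with `c1c(-[c:9]2[n:10][n:5][c:4](C)[n:2][n:7]2)ccc(c1)C(Nc1nc(O)c2c(n1)NCC=N2)=O.C1[C@@H]2[CH:11]=[CH:1][C@H]1CC2>>N1CC=Nc2c(O)nc(nc21)NC(=O)c1ccc([C@@:9]23[N:7]=[N:2][C@:4](C)([N:5]=[N:10]3)[C@@H:11]3[C@H:1]2[C@@H]2C[C@H]3CC2)cc1` the forecaster thought the step should be easy. This is a cycloaddition of an alkene to a tetrazine, as far as the bicycle that still holds nitrogen.

What can be read off the drawing? The substrate holds a six-membered ring of four nitrogens and two carbons. C4 bears a methyl group and C9 an aryl ring. The norbornene brings the double bond C1-C11. Two bonds form: C9-C1 and C4-C11. C1-C11 becomes a single bond. In the product N5-N10 and N7-N2 are double bonds, while C4-N5, C4-N2, N10-C9 and C9-N7 are single bonds.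

What has to be known beyond that drawing? Two things: how high the barrier is, and how long each forming bond is at the transition state.

The forecaster reasoned that the four ring nitrogens would lower the acceptor orbital of the ring. The alkene was thought to have a high-lying donor orbital. That orbital match should help the step. The forecaster reasoned that contacts between the partners would be partly lost at the transition state and that the barrier would be larger for it. The amide-bearing aryl group should help slightly, and the methyl group should donate slightly.

Both forming bonds were expected to be long at the transition state. The forecaster argued that C9 would have to pyramidalise and give up conjugation with the benzene ring as it bonds. It reasoned that C4 would have little to lose and would carry the smaller group. C4-C11 should therefore be the shorter of the two forming bonds. The forecaster judged that the gap would stay small, since the aryl group should also make C9 somewhat more electrophilic.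

What kind of calculation can speak to all this? The origin of the geometries and energies is OrbMol v2 (a neural network potential). The potential imitates ωB97M-V with def2-TZVPD. Geometries and energies both carry a correction from a small network trained on related steps at the potential's target DFT level. Gas-phase electronic energy is meant, measured from the complex of both partners.

How much energy does the step give up? The computation returns a reaction energy of -21.8 kcal/mol, from the first minimum to the last.

And how high is the climb? It comes out as a barrier of 15.4 kcal/mol. The blind guess of 13.0 kcal/mol for the barrier lay 2.4 kcal/mol too low. A single conformer and arrangement of the partners was followed, and a lower one may exist.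

What has to be known next is the state of each bond at the transition state, and that needs a measure of bonding. GFN2-xTB provided charges and Wiberg bond orders.

Take the alkene: the saddle point has a bond order of 1.52 for C1-C11 in the transition structure. Around C9 the ring shows a bond order of 1.22 for N10-C9 and a bond order of 1.25 for C9-N7. Around C4 it shows a bond order of 1.22 for C4-N5 and a bond order of 1.25 for C4-N2. What of the two nitrogen pairs? They carry a bond order of 1.56 for N5-N10 and a bond order of 1.51 for N7-N2. And the new bonds? The transition state has a bond order of 0.26 for C9-C1 and a bond order of 0.30 for C4-C11.

How long are those two bonds, then? For scale, the product holds C9-C1 at 1.56 Å in the path's last minimum and C4-C11 at 1.55 Å at the product end of the path. For C9 the saddle point has C9-C1 of length 2.20 Å at the saddle point. The forecast of 2.26 Å for C9-C1 lay 0.06 Å too long. For C4 the saddle point has C4-C11 at 2.15 Å in the transition state. The forecast of 2.15 Å for C4-C11 came out right to the printed digit.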